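`CC[C:6]1(CC)[N:3]=[N:9][C:7](CC#N)(CC#N)[S:2]1`

Start with C6-N3 and N9-C7, the two bonds that have to break, and find them in the reaction as drawn: `CC[C:6]1(CC)[N:3]=[N:9][C:7](CC#N)(CC#N)[S:2]1>>CC[C:6](CC)=[S+:2][C-:7](CC#N)CC#N.[N:3]#[N:9]`. The step drawn here, read from left to right, is a loss of dinitrogen from a 2,5-dihydro-1,3,4-thiadiazole to a reactive thiocarbonyl ylide, which goes on to a thiirane in the Barton-Kellogg olefination.

What stands on the left? One molecule, built on a five-membered ring that holds one sulfur and two nitrogens. Look at the two nitrogens: N3 and N9 are joined by a double bond, N3 is bonded to C6, and N9 is bonded to C7. What sits at those two ring carbons? C6 carries two ethyl groups. C7 carries two cyanomethyl groups, each a methylene with a cyano group on its end. You will find no formal charge anywhere on this side.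

And on the right? Two separate molecules, and no ring between them. One is dinitrogen, made of N3 and N9 alone, and there N3-N9 rises to a triple bond. The other is the thiocarbonyl ylide, an open chain that runs through C6, S2 and C7. Both ring nitrogens end in dinitrogen, and the only nitrogens in the ylide are those of the two cyano groups.

Which bonds are new on the product side? No two atoms that stood apart on the left are joined on the right. What you do find is a new double bond: C6-S2 rises to a double bond. Now check the formal charges in the ylide: S2 bears a positive one, and C7 bears a negative one.

The class is one in which one molecule becomes two; a single level serves throughout, B3LYP-D3(BJ)/def2-SVP in the gas phase, for geometries and harmonic frequencies too; the two reaction energies told here are taken between the separate, relaxed molecules of the two sides, as the product side's energy less the reactant side's. This step's reaction energy: 19.0 kcal/mol in electronic energy, 14.8 kcal/mol with zero-point energy; the correction is -4.2 kcal/mol. Zero-point energy is what vibrations hold even at absolute zero, and the correction is its change from the reactant side to the product side; one molecule ends as two, so some vibrations have turned into free motion, and the product side holds less zero-point energy. Across all classes, over 8,900 computed steps in which one molecule becomes two (none larger than 27 non-hydrogen atoms), the corrections centre on a median of -3.7 kcal/mol, with four in five between -5.0 kcal/mol and -2.4 kcal/mol; for any such step of a class not counted here the rule by the count of molecules says: take 3.7 kcal/mol off its electronic reaction energy; margin 1.3 kcal/mol. In this one class 36 steps are counted: median correction -4.5 kcal/mol, four fifths of them between -5.0 kcal/mol and -4.2 kcal/mol; the step told here stands at the upper end of that range. Knowing the class sharpens the estimate: take 4.5 kcal/mol off the electronic reaction energy of a further step to reach the one with zero-point energy, margin 0.5 kcal/mol, that range's farthest reach from its median, which covers at least four in five of the counted steps; the two margins come from how far the corrections scatter; the error of the level itself is in neither. On this step the rule by the count of molecules gives 15.3 kcal/mol against 14.8 kcal/mol computed: 0.5 kcal/mol apart, inside the count's margin of 1.3 kcal/mol. The class's rule, worked likewise: 19.0 kcal/mol less 4.5 kcal/mol gives 14.5 kcal/mol, and that lies 0.3 kcal/mol from the computed 14.8 kcal/mol, inside the class's margin of 0.5 kcal/mol; of the two the class's rule lands nearer. With the geometries unchanged, a better level, ωB97M-V/def2-TZVP, gives this step an electronic reaction energy of +14.3 kcal/mol.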